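The groups at the reacting atoms can be read straight from the drawn reactant `COC(OC)/C(C)=[C:6]1\[CH2:7][C:5](=O)[O:2]1`. C6 is a ring carbon with an exocyclic double bond to a carbon that bears a methyl group and a dimethoxymethyl group. The acetal carbon of that group, which holds two methoxy groups and one hydrogen, stands two bonds away from C6. C7 is a methylene carbon between C6 and C5, with two hydrogens and no other substituent. C5 is the carbonyl carbon of the lactone, bonded to its carbonyl oxygen, to O2 and to C7. O2 is the ring oxygen that bridges C5 and C6. The whole step as drawn is `COC(OC)/C(C)=[C:6]1\[CH2:7][C:5](=O)[O:2]1>>COC(OC)C(C)=[C:6]=[CH2:7].O=[C:5]=[O:2]`, and its two products are `C=C=C(C)C(OC)OC` and `O=C=O`.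

The step drawn here, read from left to right, is a loss of carbon dioxide from a 4-alkylidene beta-lactone to an allene.

Going round the ring of the drawn reactant, one meets four atoms: O2, C5, C7 and C6. Two bonds of this ring break, and no new bond forms between separate atoms. C7-C5 breaks. O2-C6 breaks. These two bonds share no atom, so the ring comes apart into two pairs of atoms: C5 with O2, and C6 with C7. Within each pair the remaining bond changes as well: C7-C6 rises to a double bond, and C5-O2 rises to a double bond. C6 keeps its double bond to the substituted carbon and ends with two double bonds, as the central carbon of the allene. C7 becomes the methylene end of that allene and keeps both of its hydrogens. C5 keeps its carbonyl oxygen and ends as the central carbon of carbon dioxide, with O2 as its second oxygen. The methyl group and the dimethoxymethyl group stay on their carbon and pass into the allene unchanged, at the end opposite C7. Every atom of the reactant ends in one of the two products: three atoms in carbon dioxide, all others in the allene. The reactant and both products are drawn neutral, with no formal charge on any atom.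

Energies are electronic, at B3LYP-D3(BJ)/def2-SVP in the gas phase, counted from the minimum at the reactant end of the path; how far a bond has come means the share made of its change in Wiberg bond order between the path's two ends. The step has a barrier of 46.8 kcal/mol and a reaction energy of -0.3 kcal/mol. The saddle point in numbers: C7-C5 1.76 Å (bond order 0.58) and O2-C6 2.21 Å (bond order 0.18). On the mean the two breaking bonds have come 60% of their way at the saddle point; the 39 steps of its class computed alike show a median of 61%, eight of ten between 60% and 63%: this step lies at the lower edge of that span, within a point of its end. Of these steps the half with a reaction energy of -3.5 kcal/mol or under has its saddle points at a median of 62%, the other half at 61%: within a point of each other: in this class the two halves do not part; this step is of the less downhill half. Beside two other classes computed alike, from the most downhill on, each with its median reaction energy and the median of how far the bonds have come at its saddle points: a 1,3-dipolar cycloaddition of a nitrile ylide to an alkene, 168 steps: -61.8 kcal/mol, 23%; an uncatalysed four-centre hydrosilylation of carbon dioxide, 43 steps: -12.1 kcal/mol, 49%; this step's class, 39 steps: -3.5 kcal/mol, 61%. Over the steps of this step's class the bond in C7-C5's place is the further along at the saddle point in 0 of every 100, the one in O2-C6's place in 97; in 3 the two are level or no call can be made; in this step O2-C6 is the further along. On a next step of this step's class allow for 2 points to either side of the class's median: eight of ten or more of its steps lie within that. At the more reliable ωB97M-V/def2-TZVP the median reaction energy for the 1,3-dipolar cycloaddition of a nitrile ylide to an alkene would be about -70 kcal/mol in place of -61.8 kcal/mol.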